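`C/[N:6]=[C:7](\C)[O:2][C:4](=O)CC#N`

Which bonds change between the reacting atoms of this step, and what barrier does the step have? As drawn, a methyl group sits on N6 and another on C7, and the acyl group on O2 carries a methylene group that bears a cyano group: `C/[N:6]=[C:7](\C)[O:2][C:4](=O)CC#N>>C[N:6]([C:7](C)=[O:2])[C:4](=O)CC#N`. As drawn, from left to right, this step is a Mumm rearrangement. The reactant `C/[N:6]=[C:7](\C)[O:2][C:4](=O)CC#N` is an open chain with no ring. N6 carries its methyl group and is joined to C7 by a double bond. C7 carries the second methyl group and a single bond to O2. O2 is the bridge between C7 and C4, bound to each by a single bond. C4 is a carbonyl carbon: besides O2 it bears a doubly bonded oxygen and the methylene group, and that methylene carries the cyano group. N6 has no bond to C4 in the reactant, and the two atoms stand three bonds apart along the chain, through C7 and O2. Four bonds change, all among these four atoms. N6-C4 forms and O2-C4 breaks, so the acyl group leaves oxygen and arrives on nitrogen. C7-O2 rises to a double bond, and C7-N6 drops to a single bond. C4 keeps its doubly bonded oxygen and the methylene group with its cyano group. No bond to hydrogen changes in this step. The product `C[C:7](=[O:2])[N:6](C)[C:4](=O)CC#N` is an imide: N6 now bears three single bonds, to its methyl group, to C7 and to C4, and C7 is a carbonyl carbon with O2 as its oxygen and its methyl group still in place. Barriers from the reactant at its lowest located minimum, in electronic energy, in the gas phase, on geometries optimised at B3LYP-D3(BJ)/def2-SVP. From B3LYP/def2-SVP to B3LYP-D3(BJ)/def2-SVP this step's barrier goes from 15.6 kcal/mol to 15.8 kcal/mol: by +0.2 kcal/mol. For that change the class's median is -0.9 kcal/mol over 96 steps computed alike; eight of ten lie between -1.9 kcal/mol and +0.3 kcal/mol; this step lies inside that span. For a next step of this class computed alike: add the class's median to the barrier at B3LYP/def2-SVP and allow for 1.2 kcal/mol: in eight of ten or more of these steps the sum lay that near the barrier at B3LYP-D3(BJ)/def2-SVP. For this step too the sum came within the allowance: 14.7 kcal/mol, 1.1 kcal/mol from its barrier at B3LYP-D3(BJ)/def2-SVP; taken as it is, the barrier at B3LYP/def2-SVP misses that at B3LYP-D3(BJ)/def2-SVP by 0.2 kcal/mol; this step is itself among the 96 steps counted.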